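`CC(=O)OC[C@:8]1([O:9]C)[N:6]=[N:2]1`

Which bonds change in this step, how high is its barrier in two kinds of calculation, and what is to be allowed for on a next step of its class?

The reacting carbon C8 of `CC(=O)OC[C@:8]1([O:9]C)[N:6]=[N:2]1` carries a methoxy group, bound through O9, and a methylene group whose oxygen is the alcohol side of an acetate ester. Its other two bonds go to N6 and N2, and these two nitrogen atoms are joined to each other by a double bond and bear nothing else. The reaction as drawn is `CC(=O)OC[C@:8]1([O:9]C)[N:6]=[N:2]1>>CC(=O)OC[C:8][O:9]C.[N:6]#[N:2]`. The step drawn here, read from left to right, is a loss of dinitrogen from a diazirine to a carbene.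

The reactant holds one three-membered ring, made of one carbon and two nitrogen atoms. C8 has four bonds, none of them to hydrogen. No atom in any of the three species carries a formal charge as drawn.

Two bonds break in this step, C8-N6 and C8-N2, and no bond forms between atoms that were apart. N6-N2, drawn double in the ring, is drawn triple in `N#N`, which stands free of the organic fragment. O9-C8 is drawn single on both sides of the arrow. The ester group, the methylene carbon and the methyl group on O9 appear unchanged on both sides, and none of their bonds is among those that change. In the product `C[O:9][C:8]COC(C)=O` the ring is gone and C8 has two neighbours, O9 and the methylene carbon.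

Geometries from B3LYP-D3(BJ)/def2-SVP; on them electronic energies in the gas phase, barriers from the reactant at its lowest located minimum. This step's barrier is 26.3 kcal/mol at B3LYP-D3(BJ)/def2-SVP and 28.0 kcal/mol at ωB97M-V/def2-TZVP: it moves by +1.7 kcal/mol. Over 53 steps of the class, computed alike, that change has a median of +1.5 kcal/mol; its middle eight tenths run from -0.2 kcal/mol to +2.6 kcal/mol: this step lies inside that span. What to allow for on a next step of this class computed alike: 1.7 kcal/mol around the barrier at B3LYP-D3(BJ)/def2-SVP with the class's median added, as in eight of ten or more of these steps. This step's own sum, 27.8 kcal/mol, misses its barrier at ωB97M-V/def2-TZVP by 0.2 kcal/mol: within the allowance; without the median added the miss is 1.7 kcal/mol; this step is itself among the 53 steps counted.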